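On the left of `CC(C)/[CH:7]=[S+:1]/[O-:5].C=CC[CH:8]=[CH2:9]>>C=CC[C@H:8]1[O:5][S:1][C@H:7](C(C)C)[CH2:9]1`, C7 carries an isopropyl group and one hydrogen and is double-bonded to S1, and S1 bears O5; the formal charges are plus on S1 and minus on O5. In the other reactant C9 is a methylene end, while C8 carries one hydrogen and the allyl group, whose own double bond is still there in the product. On the right, C7-C9 and O5-C8 are new bonds, C7-S1 drops to a single bond and C9-C8 drops to a single bond. C7, S1, O5, C8 and C9 now make up a ring of five atoms.

The step drawn here, read from left to right, is a 1,3-dipolar cycloaddition of a sulfine (a thiocarbonyl oxide) to an alkene. This sulfine has two forms, and this step starts from the one with the larger group on carbon across from the oxygen; its barrier and reaction energy count from that form alone.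

One saddle point lies between these structures, with a ring of five reacting atoms, and it is exo with the allyl group as reference. How high is it? From which zero is that height taken? What becomes of the height on the same geometries at other levels, and what becomes of it in a continuum solvent?

A height needs its terms stated: what follows is electronic energy at ωB97M-V/def2-TZVP on geometries from B3LYP-D3(BJ)/def2-SVP in the gas phase, with each barrier counted from the separated molecules, wherever nothing else is named. The calculation finds a 17.7 kcal/mol barrier at ωB97M-V/def2-TZVP//B3LYP-D3(BJ)/def2-SVP in the gas phase, in electronic energy, above the separated molecules for this step.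

How does the count change when it starts elsewhere? The two reactants also form a complex, a minimum at the reactant end of the path. Taken from that minimum, the same saddle point carries a 21.1 kcal/mol barrier at ωB97M-V/def2-TZVP//B3LYP-D3(BJ)/def2-SVP in the gas phase, in electronic energy, above the complex of the two partners. As for the distance between the two zeros, counted from the complex of the two partners the barrier in electronic energy at B3LYP-D3(BJ)/def2-SVP in the gas phase is 6.7 kcal/mol higher than counted from the separated molecules. One caution: in a basis of this size each partner borrows the other's basis functions once the two are close, which lowers the complex and the transition state by a few kcal/mol against the separated molecules (basis-set superposition).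

What does the method do to the height? The structures stay put, and the electronic energy alone is evaluated anew. Side by side, keeping the structures of the saddle point and of the minima on both sides as B3LYP-D3(BJ)/def2-SVP gave them, the barrier in electronic energy above the separated molecules in the gas phase is 6.2 kcal/mol at B3LYP-D3(BJ)/def2-SVP, 17.2 kcal/mol at M06-2X/def2-TZVP, 14.0 kcal/mol at ωB97X-D/6-311+G(d,p), 19.8 kcal/mol at ωB97X-D/def2-TZVP and 17.7 kcal/mol at ωB97M-V/def2-TZVP.

Each of three levels can also be held against the geometry's own. For the first pairing, in electronic energy in the gas phase, the change from B3LYP-D3(BJ)/def2-SVP to M06-2X/def2-TZVP//B3LYP-D3(BJ)/def2-SVP raises the barrier, counted from the separated molecules, by 11.0 kcal/mol. For the second, in electronic energy in the gas phase, the change from B3LYP-D3(BJ)/def2-SVP to ωB97X-D/6-311+G(d,p)//B3LYP-D3(BJ)/def2-SVP raises the barrier, counted from the separated molecules, by 7.8 kcal/mol. For the third, in electronic energy in the gas phase, the change from B3LYP-D3(BJ)/def2-SVP to ωB97X-D/def2-TZVP//B3LYP-D3(BJ)/def2-SVP raises the barrier, counted from the separated molecules, by 13.6 kcal/mol.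

What remains is the surrounding medium. For one solvent, going from the gas phase to a conductor-like polarizable continuum model of acetonitrile at B3LYP-D3(BJ)/def2-SVP, in electronic energy, raises the barrier, counted from the separated molecules, by 2.6 kcal/mol, and going from the gas phase to the SMD (solvation model based on density) continuum model of acetonitrile at B3LYP-D3(BJ)/def2-SVP, in electronic energy, raises the barrier, counted from the separated molecules, by 2.3 kcal/mol. For the other, going from the gas phase to a conductor-like polarizable continuum model of toluene at B3LYP-D3(BJ)/def2-SVP, in electronic energy, raises the barrier, counted from the separated molecules, by 1.4 kcal/mol, and going from the gas phase to the SMD (solvation model based on density) continuum model of toluene at B3LYP-D3(BJ)/def2-SVP, in electronic energy, raises the barrier, counted from the separated molecules, by 1.6 kcal/mol.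

Where does the step lead once the saddle point is passed?

The step has a reaction energy of -39.5 kcal/mol at B3LYP-D3(BJ)/def2-SVP in the gas phase, in electronic energy, between the minima at the two ends of the path.

It also has a reaction energy of -33.3 kcal/mol at ωB97M-V/def2-TZVP//B3LYP-D3(BJ)/def2-SVP in the gas phase, in electronic energy, between the minima at the two ends of the path.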